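`Fc1cccc([N:5]=[N+:7]=[N-:4])c1.CS(=O)(=O)/[CH:6]=[CH:8]/C`

Two molecules meet in this case, and the groups on their reacting atoms can be read directly from the drawing. In the azide, the chain of three nitrogens runs N5, N7, N4. N5 carries the aryl ring, a benzene ring with one fluorine on it; N7 stands in the middle with the formal positive charge; and N4 is the terminal atom with the formal negative charge. In the alkene, the double bond joins C6 and C8. C6 carries a methylsulfonyl group and C8 a methyl group, each of the two carbons also holds one hydrogen, and the two substituents are drawn trans across the double bond.

The reaction as drawn is `Fc1cccc([N:5]=[N+:7]=[N-:4])c1.CS(=O)(=O)/[CH:6]=[CH:8]/C>>CS(=O)(=O)[C@H:6]1[N:5](c2cccc(F)c2)[N:7]=[N:4][C@@H:8]1C`. As drawn, from left to right, this step is a 1,3-dipolar cycloaddition of an azide to an alkene.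

Reading the two sides against each other, two new bonds appear: N5-C6 forms, and N4-C8 forms. The nitrogen with the aryl ring ends up bonded to the carbon with the methylsulfonyl group, and the terminal nitrogen to the carbon with the methyl group. N5-N7 drops to a single bond, and C6-C8 drops to a single bond. The drawn product carries a five-membered ring of three nitrogens and two carbons. Neither the fluorine nor the sulfur is among the atoms whose bonds change as drawn.

How the energy runs from one end of the path to the other cannot be read from the drawing. Unless something else is named, an energy here is an electronic energy at B3LYP-D3(BJ)/def2-SVP in the gas phase and a barrier is counted from the complex of the two partners. By bond order is meant the Wiberg bond order in the IAO basis, by charge the IAO charge. The path has a single stage.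

The atoms to watch are the two pairs that must bond, N5 with C6 and N4 with C8. 2% into the stretch of the path in which the bonds change, the electronic energy at B3LYP-D3(BJ)/def2-SVP in the gas phase stands at 10.0 kcal/mol above the complex of the two partners; N5-C6 is 2.53 Å long (bond order 0.06), N4-C8 is 2.54 Å long (0.06).

Where does the transition state lie along this stretch? The transition state comes at 48% of the stretch of the path in which the bonds change, and judged by how far the bond changes have come, the transition state is early.

How high does the path stand there? Its height comes out as a 21.4 kcal/mol barrier at B3LYP-D3(BJ)/def2-SVP in the gas phase, in electronic energy, above the complex of the two partners. Beside this figure stands a 25.4 kcal/mol barrier at ωB97M-V/def2-TZVP//B3LYP-D3(BJ)/def2-SVP in the gas phase, in electronic energy, above the complex of the two partners.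

How long are N5-C6 and N4-C8 at the transition state? 48% into the stretch of the path in which the bonds change, the electronic energy at B3LYP-D3(BJ)/def2-SVP in the gas phase stands at 21.4 kcal/mol above the complex of the two partners; N5-C6 is 2.13 Å long (bond order 0.35), N4-C8 is 2.00 Å long (0.44).

At 48% of that stretch the path is not yet at its end: the energy there lies 39.2 kcal/mol above the minimum at the product end of the path. The calculation gives a reaction energy of -17.8 kcal/mol at B3LYP-D3(BJ)/def2-SVP in the gas phase, in electronic energy, between the minima at the two ends of the path.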